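Which bonds have to be made and which broken in `CC[c:7]1[cH:3][cH:11][cH:1][c:6]([O:5][CH2:2][CH:10]=[CH2:13])[cH:9]1>>CC[C:7]1=[CH:3][CH:11]=[CH:1][C:6](=[O:5])[C@H:9]1[CH2:13][CH:10]=[CH2:2]`? C9-C13 forms, and O5-C2 breaks. The eight other bonds that take part keep their two atoms and change only in order.

What are the two molecules? On the left stands `[CH2:13]=[CH:10][CH2:2][O:5][c:6]1[cH:1][cH:11][cH:3][c:7](CC)[cH:9]1`, an allyl aryl ether: a benzene ring with an ethyl group on C7 and the oxygen O5 on C6, and O5 carries the allyl chain of C2, C10 and C13. On the right stands `[CH2:2]=[CH:10][CH2:13][C@@H:9]1[C:6](=[O:5])[CH:1]=[CH:11][CH:3]=[C:7]1CC`, a cyclohexadienone in which the ring carbon C9 carries the allyl group, now attached through C13.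

The step drawn here, read from left to right, is a Claisen-type [3,3]-sigmatropic rearrangement of an allyl vinyl or allyl aryl ether, sulfide or amine.

What changes in the chain? C2-C10 rises to a double bond and C10-C13 drops to a single bond. The double bond of the chain therefore lies between C10 and C13 on the left and between C2 and C10 on the right, and the chain has changed the end by which it is attached.

What changes in the ring? C6-O5 rises to a double bond, and O5 ends as the oxygen of a ketone. C9-C6 and C7-C9 drop to single bonds, which leaves C9 with four single bonds. C3-C7 and C1-C11 rise to double bonds, while C11-C3 drops to a single bond. The product ring thus holds a diene running from C7 through C3 and C11 to C1, joined to the ketone carbon C6.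

Which atoms make up the ring at the saddle point? C9, C13, C10, C2, O5 and C6 form a chair of six atoms there. The ring bonds C7-C9, C3-C7, C11-C3 and C1-C11 change as well, and they lie outside it.

What do the reacting atoms bear? C9 carries one hydrogen and keeps it in the product. It stands between C6, which bears the oxygen, and C7, which bears the ethyl group. The other ring neighbour of C6 is C1, which carries a hydrogen. C2 and C13 are both methylene ends of the chain, and C10 between them carries one hydrogen.

Energies are electronic, at B3LYP-D3(BJ)/def2-SVP in the gas phase, counted from the minimum at the reactant end of the path; how far a bond has come means the share made of its change in Wiberg bond order between the path's two ends. 33.2 kcal/mol up to the saddle point, +10.8 kcal/mol from end to end of the path. The saddle point in numbers: C9-C13 2.20 Å (bond order 0.37) and O5-C2 2.11 Å (bond order 0.30).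

On the mean the two forming and breaking bonds have come 54% of their way at the saddle point; the 2,117 steps of its class computed alike show a median of 44%, eight of ten between 37% and 54%: this step lies at the upper edge of that span, within a point of its end. Halved at the median of their reaction energies, -16.3 kcal/mol, these steps show a median of 41% at the saddle points of the more downhill half and of 46% in the other half: in this class the bonds have come less far at the saddle points of the more downhill steps; this step is of the less downhill half. Beside two other classes computed alike, from the most downhill on, each with its median reaction energy and the median of how far the bonds have come at its saddle points: a 1,3-dipolar cycloaddition of an azomethine imine to an alkyne, 57 steps: -58.7 kcal/mol, 24%; this step's class, 2,117 steps: -16.3 kcal/mol, 44%; a cheletropic loss of sulfur dioxide from a 3-sulfolene to a diene, 408 steps: +1.1 kcal/mol, 54%. A next step of this step's class has 10 points to allow for around the class's median: eight of ten or more of its steps keep within that; less far the more downhill that next step is. At the more reliable ωB97M-V/def2-TZVP the median reaction energy for the cheletropic loss of sulfur dioxide from a 3-sulfolene to a diene would be about +14 kcal/mol in place of +1.1 kcal/mol.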